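`CO[C@@H:2]1[C:1](=O)[CH:6]=[C:4]1c1cccnc1`

Let us start with what is on the board. The ring has four atoms. C2 carries the methoxy group and one hydrogen, and it is bonded to the carbonyl carbon C1 and to C4. C4 carries the pyridine ring and is double-bonded to C6, and C6, with its one hydrogen, closes the ring at C1. We write the step out in full: `CO[C@@H:2]1[C:1](=O)[CH:6]=[C:4]1c1cccnc1>>CO/[CH:2]=[C:4](\c1cccnc1)[CH:6]=[C:1]=O`.

The step drawn here, read from left to right, is an electrocyclic ring opening of a cyclobutenone to a vinylketene.

Reading across the arrow, C1-C2 breaks and C1-C6 rises to a double bond. C4-C2 rises to a double bond as well, while C6-C4 drops to a single bond.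

Let us hear what a forecaster made of the structures alone. The forecaster reasoned that opening the four-membered ring would release energy. It thought the new conjugated chain would add to that gain. It judged a ketene to be somewhat less favourable than a ketone. The forecaster concluded that the step should run moderately downhill. The forecaster reasoned that the methoxy group on C2 and the carbonyl would both lower the transition state.

Now we need a convention for our numbers: energies are given in electronic energy at ωB97M-V/def2-TZVP//B3LYP-D3(BJ)/def2-SVP in the gas phase, unless something else is named, and a barrier is counted from the reactant at its lowest located minimum. For this saddle point the calculation has a 25.4 kcal/mol barrier in electronic energy above the reactant at its lowest located minimum at ωB97M-V/def2-TZVP//B3LYP-D3(BJ)/def2-SVP in the gas phase. The blind forecast of 25.0 kcal/mol for the barrier in electronic energy above the reactant at its lowest located minimum at ωB97M-V/def2-TZVP//B3LYP-D3(BJ)/def2-SVP in the gas phase lies 0.4 kcal/mol under the calculated value and counts as a hit.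

Let us walk through the kinds of energy. With zero-point energy included, we write a 23.6 kcal/mol barrier in electronic energy with zero-point energy above the reactant at its lowest located minimum at ωB97M-V/def2-TZVP//B3LYP-D3(BJ)/def2-SVP in the gas phase. Going from electronic energy to electronic energy with zero-point energy at B3LYP-D3(BJ)/def2-SVP in the gas phase lowers the barrier, counted from the reactant at its lowest located minimum, by 1.8 kcal/mol.

The enthalpy of activation is the enthalpy difference between the saddle point and the reactant: electronic energy, zero-point energy, the thermal energy of the molecule and the pressure-volume term. On that scale we have a 23.7 kcal/mol barrier in enthalpy above the reactant at its lowest located minimum at ωB97M-V/def2-TZVP//B3LYP-D3(BJ)/def2-SVP in the gas phase. Going from electronic energy to enthalpy at B3LYP-D3(BJ)/def2-SVP in the gas phase lowers the barrier, counted from the reactant at its lowest located minimum, by 1.6 kcal/mol.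

Free energy comes next, and here we reach a 23.3 kcal/mol barrier in free energy (harmonic, 1 atm) above the reactant at its lowest located minimum at ωB97M-V/def2-TZVP//B3LYP-D3(BJ)/def2-SVP in the gas phase. Going from electronic energy to free energy (harmonic, 1 atm) at B3LYP-D3(BJ)/def2-SVP in the gas phase lowers the barrier, counted from the reactant at its lowest located minimum, by 2.1 kcal/mol. Treating the low modes after Grimme, we put down a 23.5 kcal/mol barrier in free energy (low modes after Grimme, 1 atm) above the reactant at its lowest located minimum at ωB97M-V/def2-TZVP//B3LYP-D3(BJ)/def2-SVP in the gas phase. Going from electronic energy to free energy (low modes after Grimme, 1 atm) at B3LYP-D3(BJ)/def2-SVP in the gas phase lowers the barrier, counted from the reactant at its lowest located minimum, by 1.9 kcal/mol.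

Then the standard state. The harmonic treatment gives a 23.3 kcal/mol barrier in free energy (harmonic, 1 M) above the reactant at its lowest located minimum at ωB97M-V/def2-TZVP//B3LYP-D3(BJ)/def2-SVP in the gas phase. The Grimme treatment gives a 23.5 kcal/mol barrier in free energy (low modes after Grimme, 1 M) above the reactant at its lowest located minimum at ωB97M-V/def2-TZVP//B3LYP-D3(BJ)/def2-SVP in the gas phase.

From where do we count? The minimum at the reactant end of the path is a starting point of its own, and from it we write a 25.4 kcal/mol barrier in electronic energy above the minimum at the reactant end of the path at ωB97M-V/def2-TZVP//B3LYP-D3(BJ)/def2-SVP in the gas phase.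

Now, where does the step lead? The path ends with a reaction energy of 1.1 kcal/mol in electronic energy between the minima at the two ends of the path at ωB97M-V/def2-TZVP//B3LYP-D3(BJ)/def2-SVP in the gas phase. We also find a reaction energy of 1.1 kcal/mol in electronic energy between the separate, relaxed molecules of the two sides at ωB97M-V/def2-TZVP//B3LYP-D3(BJ)/def2-SVP in the gas phase. The calculation adds a reaction energy of -1.3 kcal/mol in electronic energy between the minima at the two ends of the path at B3LYP-D3(BJ)/def2-SVP in the gas phase. The blind forecast of -10.0 kcal/mol for the reaction energy in electronic energy between the separate, relaxed molecules of the two sides at ωB97M-V/def2-TZVP//B3LYP-D3(BJ)/def2-SVP in the gas phase lies 11.1 kcal/mol under the calculated value.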